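How much does the barrier of this step differ from one level of theory to another?

Let's start with the drawing, because everything else hangs on it: `Fc1c(F)c(F)c(/[N:3]=[CH:9]/[CH:4]=[N+:6]=[N-:5])c(F)c1F>>Fc1c(F)c(F)c(-[n:3]2[n:5][n:6][cH:4][cH:9]2)c(F)c1F`. On the left, N3 carries a benzene ring with five fluorine atoms on it, and N3 is double-bonded to C9. C9 bears one hydrogen and is joined to C4, which also bears one hydrogen. C4 is the carbon of the diazo group, with N6 as its inner nitrogen, carrying the formal plus charge, and N5 as its end nitrogen, carrying the formal minus charge. The chain therefore runs N3, C9, C4, N6, N5, and its two ends are the atoms to watch. On the right, those same five atoms make up a five-membered ring, and the fluorinated benzene ring still sits on N3.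

As drawn, from left to right, this step is a ring closure of an alpha-diazoimine to a 1,2,3-triazole.

One new bond forms, N3-N5. N3-C9, C9-C4 and N6-N5 all remain in place as bonds of the new ring.

The saddle point and the minima on both sides were optimised at B3LYP-D3(BJ)/def2-SVP, and that is the geometry's own level. Each other level here is a single point on those same structures. That leaves two open questions for this one saddle point. What does a change of basis set do to the barrier? And what does a change of functional do to it?

Before any number, one convention: unless something else is named, an energy here is an electronic energy at B3LYP-D3(BJ)/def2-SVP in the gas phase, and a barrier is counted from the reactant at its lowest located minimum.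

Take the basis sets now, beginning with this one: going from B3LYP-D3(BJ)/def2-SVP to B3LYP-D3(BJ)/6-31G(d)//B3LYP-D3(BJ)/def2-SVP, in electronic energy in the gas phase, moves the barrier, counted from the reactant at its lowest located minimum, by 0.7 kcal/mol, which counts as about the same. The second basis set comes next: going from B3LYP-D3(BJ)/def2-SVP to B3LYP-D3(BJ)/def2-TZVP//B3LYP-D3(BJ)/def2-SVP, in electronic energy in the gas phase, raises the barrier, counted from the reactant at its lowest located minimum, by 1.6 kcal/mol. Turning to the other functional, going from B3LYP-D3(BJ)/def2-SVP to PBE0-D3(BJ)/def2-SVP//B3LYP-D3(BJ)/def2-SVP, in electronic energy in the gas phase, moves the barrier, counted from the reactant at its lowest located minimum, by 0.3 kcal/mol, which counts as about the same.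

Now for the barriers themselves, in that same order of levels. The starting point is a barrier in electronic energy above the reactant at its lowest located minimum at B3LYP-D3(BJ)/def2-SVP in the gas phase that comes to 7.4 kcal/mol. The first basis set brings a barrier in electronic energy above the reactant at its lowest located minimum at B3LYP-D3(BJ)/6-31G(d)//B3LYP-D3(BJ)/def2-SVP in the gas phase that comes to 6.7 kcal/mol. With the second, the calculation has a barrier in electronic energy above the reactant at its lowest located minimum at B3LYP-D3(BJ)/def2-TZVP//B3LYP-D3(BJ)/def2-SVP in the gas phase that comes to 9.0 kcal/mol. The other functional brings a barrier in electronic energy above the reactant at its lowest located minimum at PBE0-D3(BJ)/def2-SVP//B3LYP-D3(BJ)/def2-SVP in the gas phase that comes to 7.7 kcal/mol. One further level completes the set, with a barrier in electronic energy above the reactant at its lowest located minimum at B3LYP/def2-SVP//B3LYP-D3(BJ)/def2-SVP in the gas phase that comes to 8.4 kcal/mol.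

Now the reaction energies, in the same order of levels. The step carries a -12.3 kcal/mol reaction energy in electronic energy between the separate, relaxed molecules of the two sides at B3LYP-D3(BJ)/def2-SVP in the gas phase. Beside it stands a -13.8 kcal/mol reaction energy in electronic energy between the separate, relaxed molecules of the two sides at B3LYP-D3(BJ)/6-31G(d)//B3LYP-D3(BJ)/def2-SVP in the gas phase. Then comes a -10.0 kcal/mol reaction energy in electronic energy between the separate, relaxed molecules of the two sides at B3LYP-D3(BJ)/def2-TZVP//B3LYP-D3(BJ)/def2-SVP in the gas phase. After that the calculation has a -17.8 kcal/mol reaction energy in electronic energy between the separate, relaxed molecules of the two sides at PBE0-D3(BJ)/def2-SVP//B3LYP-D3(BJ)/def2-SVP in the gas phase. The final entry is a -11.1 kcal/mol reaction energy in electronic energy between the separate, relaxed molecules of the two sides at B3LYP/def2-SVP//B3LYP-D3(BJ)/def2-SVP in the gas phase.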